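The bonds to be made and broken can all be read from the drawn reaction, `COC[N:2]=[N+:1]=[N-:4].CN(C)[CH:9]=[CH2:6]>>COC[N:2]1[N:1]=[N:4][CH2:6][C@@H:9]1N(C)C`. The step drawn here, read from left to right, is a 1,3-dipolar cycloaddition of an azide to an alkene. Two bonds have to be made, N2-C9 and N4-C6, and no bond has to be broken outright. N2-N1 drops to a single bond. C9-C6 drops to a single bond. N1-N4 is drawn as a double bond on both sides of the arrow.

The azide, `COC[N:2]=[N+:1]=[N-:4]`, is a chain of three nitrogens in the order N2, N1, N4. N1 carries the formal positive charge and N4 the formal negative charge. N2 is the end of the chain that bears a substituent: a methoxymethyl group, whose methylene carbon is joined to N2 on one side and to the oxygen of a methoxy group on the other. N4, at the other end, bears no substituent.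

The alkene, `CN(C)[CH:9]=[CH2:6]`, has two carbons joined by the double bond C9-C6. C9 carries one hydrogen and a dimethylamino group, attached through its nitrogen. C6 is a methylene end with two hydrogens. As drawn, the substituted end of the azide pairs with the substituted end of the alkene, and the bare end N4 pairs with the methylene end C6.

The product, `COC[N:2]1[N:1]=[N:4][CH2:6][C@@H:9]1N(C)C`, is neutral, with no formal charges, and has a new five-membered ring of three nitrogens and two carbons. In that ring N2 keeps the methoxymethyl group, and C9 is now a stereocentre bearing the dimethylamino group and one hydrogen.

On geometries from B3LYP-D3(BJ)/def2-SVP throughout: electronic energies in the gas phase, with barriers from the separated molecules. This step's barrier is 17.0 kcal/mol at M06-2X/def2-TZVP and 14.7 kcal/mol at ωB97M-V/def2-TZVP: it moves by -2.3 kcal/mol. Its class, 443 steps computed alike, has a median of -2.4 kcal/mol for that change, with eight of ten from -2.7 kcal/mol to -1.9 kcal/mol: this step lies inside that span. For a next step of this class computed alike: add the class's median to the barrier at M06-2X/def2-TZVP and allow for 0.5 kcal/mol: so near the sum came to the barrier at ωB97M-V/def2-TZVP in eight of ten or more of these steps. For this step too the sum came within the allowance: 14.6 kcal/mol, 0.1 kcal/mol from its barrier at ωB97M-V/def2-TZVP.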